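`C/[C:9](=[CH:5]/[C:1](c1cccc(C#N)c1)=[O:8])[O:6][SiH3:3]`

Notes to self, read from the drawing. C9 carries a methyl group and O6, and the silyl group sits on O6. C1 carries O8 as a carbonyl oxygen, plus an aryl ring with a cyano group in the meta position. C5 is the lone CH between C1 and C9. The step as drawn: `C/[C:9](=[CH:5]/[C:1](c1cccc(C#N)c1)=[O:8])[O:6][SiH3:3]>>C[C:9](/[CH:5]=[C:1](/c1cccc(C#N)c1)[O:8][SiH3:3])=[O:6]`.

The step drawn here, read from left to right, is a 1,5-shift of a silyl group between the two oxygens of a silyl enol ether of a 1,3-dicarbonyl compound.

So O8-Si3 forms and O6-Si3 breaks. Along the chain, C1-C5 rises to a double bond and C9-O6 rises to a double bond. Meanwhile C5-C9 drops to a single bond and O8-C1 drops to a single bond.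

What one would expect from the structures alone: the forecaster pictured the silicon bridging both oxygens while briefly five-coordinate. It reasoned that silicon would expand its coordination readily. The small silyl group should add little cost to the bridge. The forecaster expected the shift to be easy.

On the two ends, the forecaster reasoned that the aryl ring in the product would conjugate with the C1-C5 double bond. It reasoned that the cyano group would weaken the benefit of having the ring on a ketone carbonyl. The two forms should lie close in energy, and the forecaster expected the product to have a slight edge.

Convention for these notes: the level is ωB97M-V/def2-TZVP//B3LYP-D3(BJ)/def2-SVP in the gas phase and the energies are given in electronic energy, unless something else is named; a barrier is counted from the reactant at its lowest located minimum.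

The calculation places the saddle point at a 4.9 kcal/mol barrier in electronic energy above the reactant at its lowest located minimum at ωB97M-V/def2-TZVP//B3LYP-D3(BJ)/def2-SVP in the gas phase. The blind forecast of 17.0 kcal/mol for the barrier in electronic energy above the reactant at its lowest located minimum at ωB97M-V/def2-TZVP//B3LYP-D3(BJ)/def2-SVP in the gas phase was 12.1 kcal/mol too high.

Now the kinds of energy. Zero-point energy is the vibrational energy a molecule keeps even at absolute zero. Counting that term gives a 4.6 kcal/mol barrier in electronic energy with zero-point energy above the reactant at its lowest located minimum at ωB97M-V/def2-TZVP//B3LYP-D3(BJ)/def2-SVP in the gas phase. Enthalpy comes next, with a 4.1 kcal/mol barrier in enthalpy above the reactant at its lowest located minimum at ωB97M-V/def2-TZVP//B3LYP-D3(BJ)/def2-SVP in the gas phase. Then there is a 5.8 kcal/mol barrier in free energy (harmonic, 1 atm) above the reactant at its lowest located minimum at ωB97M-V/def2-TZVP//B3LYP-D3(BJ)/def2-SVP in the gas phase. The low-mode treatment gives a 5.2 kcal/mol barrier in free energy (low modes after Grimme, 1 atm) above the reactant at its lowest located minimum at ωB97M-V/def2-TZVP//B3LYP-D3(BJ)/def2-SVP in the gas phase. On the other standard state, the calculation has a 5.8 kcal/mol barrier in free energy (harmonic, 1 M) above the reactant at its lowest located minimum at ωB97M-V/def2-TZVP//B3LYP-D3(BJ)/def2-SVP in the gas phase and a 5.2 kcal/mol barrier in free energy (low modes after Grimme, 1 M) above the reactant at its lowest located minimum at ωB97M-V/def2-TZVP//B3LYP-D3(BJ)/def2-SVP in the gas phase.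

Next, the levels of theory. On the geometries optimised at B3LYP-D3(BJ)/def2-SVP, the saddle point's and those of the minima on both sides, the barrier in electronic energy above the reactant at its lowest located minimum in the gas phase comes to 4.9 kcal/mol at B3LYP-D3(BJ)/def2-SVP, 4.5 kcal/mol at B3LYP/6-31G(d), 3.7 kcal/mol at PBE0-D3(BJ)/def2-TZVP, 5.3 kcal/mol at ωB97X-D/def2-TZVP and 4.9 kcal/mol at ωB97M-V/def2-TZVP. One shift at a time: going from B3LYP-D3(BJ)/def2-SVP to B3LYP/6-31G(d)//B3LYP-D3(BJ)/def2-SVP, in electronic energy in the gas phase, moves the barrier, counted from the reactant at its lowest located minimum, by 0.4 kcal/mol, which counts as about the same. Going from B3LYP-D3(BJ)/def2-SVP to PBE0-D3(BJ)/def2-TZVP//B3LYP-D3(BJ)/def2-SVP, in electronic energy in the gas phase, lowers the barrier, counted from the reactant at its lowest located minimum, by 1.2 kcal/mol. Going from B3LYP-D3(BJ)/def2-SVP to ωB97X-D/def2-TZVP//B3LYP-D3(BJ)/def2-SVP, in electronic energy in the gas phase, moves the barrier, counted from the reactant at its lowest located minimum, by 0.4 kcal/mol, which counts as about the same.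

Continuum solvent comes last. Going from the gas phase to a conductor-like polarizable continuum model of acetonitrile at B3LYP-D3(BJ)/def2-SVP, in electronic energy, lowers the barrier, counted from the reactant at its lowest located minimum, by 1.4 kcal/mol, and going from the gas phase to the SMD (solvation model based on density) continuum model of acetonitrile at B3LYP-D3(BJ)/def2-SVP, in electronic energy, lowers the barrier, counted from the reactant at its lowest located minimum, by 1.6 kcal/mol. Going from the gas phase to a conductor-like polarizable continuum model of toluene at B3LYP-D3(BJ)/def2-SVP, in electronic energy, moves the barrier, counted from the reactant at its lowest located minimum, by 0.7 kcal/mol, which counts as about the same, and going from the gas phase to the SMD (solvation model based on density) continuum model of toluene at B3LYP-D3(BJ)/def2-SVP, in electronic energy, moves the barrier, counted from the reactant at its lowest located minimum, by 0.7 kcal/mol, which counts as about the same.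

The path ends at `CC(=O)/C=C(\O[SiH3])c1cccc(C#N)c1`. The two ends show a reaction energy of 0.3 kcal/mol in electronic energy between the minima at the two ends of the path at ωB97M-V/def2-TZVP//B3LYP-D3(BJ)/def2-SVP in the gas phase. The separate molecules show a reaction energy of 0.3 kcal/mol in electronic energy between the separate, relaxed molecules of the two sides at ωB97M-V/def2-TZVP//B3LYP-D3(BJ)/def2-SVP in the gas phase. The geometry's own level has a reaction energy of 0.6 kcal/mol in electronic energy between the minima at the two ends of the path at B3LYP-D3(BJ)/def2-SVP in the gas phase. The blind forecast of -1.5 kcal/mol for the reaction energy in electronic energy between the separate, relaxed molecules of the two sides at ωB97M-V/def2-TZVP//B3LYP-D3(BJ)/def2-SVP in the gas phase was 1.8 kcal/mol too low, which counts as a hit.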